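A forecaster working from the drawn structures alone could see the reacting atoms, the bonds that change, the level of theory and the medium; it could see no number of the calculation. The step in question is `C[C:4](C)=[N:7][NH:9][C:1](=O)O>>C[C:4](C)=[N+:7]=[N-:9].O=[CH:1]O`. On the left, N9 carries H9 and the carboxyl carbon C1, and N9 is joined through N7 to C4, which bears two methyl groups and a double bond to N7. On the right, C4, N7 and N9 make up a diazo unit, and C1 has become the carbon of formic acid, now bonded to the former H9. Reading across the arrow, C1-H9 forms, N9-H9 and N9-C1 break, and N9-N7 rises to a double bond. C4-N7 is drawn double on both sides. Three things remain open: how high the barrier lies, how long the two breaking bonds become at the saddle point, and where along the path that point sits.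

The forecaster pictured a concerted shift in which H9 would slide from N9 to C1 as N9-C1 was cut. It reasoned that the hydrogen would have to pass through a tight triangle of N9, C1 and H9, with poor overlap in the forming C1-H9 bond. The forecaster argued that a lone pair pushed from N7 toward N9 should soften this cost, and that C1 should readily accept the incoming hydrogen. The forecaster concluded that the cost of the triangle would outweigh both reliefs in setting the barrier. N9-C1 was expected to be stretched past its normal length and still unsevered at the saddle point. N9-H9 was expected to be only moderately elongated because the hydrogen transfer should trail the heavy-atom cleavage. The saddle point was expected to sit roughly midway along the path.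

Now the computed path. The path runs in one stage. How high is the climb? Energies are given in electronic energy at M06-2X/def2-TZVP//B3LYP-D3(BJ)/def2-SVP in the gas phase, unless something else is named, and a barrier is counted from the minimum at the reactant end of the path. The climb to the saddle point comes out as an 80.0 kcal/mol barrier in electronic energy above the minimum at the reactant end of the path at M06-2X/def2-TZVP//B3LYP-D3(BJ)/def2-SVP in the gas phase. The blind forecast of 44.0 kcal/mol for the barrier in electronic energy above the minimum at the reactant end of the path at M06-2X/def2-TZVP//B3LYP-D3(BJ)/def2-SVP in the gas phase lies 36.0 kcal/mol under the calculated value. The end of the path at the two products carries a 35.1 kcal/mol reaction energy in electronic energy between the minima at the two ends of the path at M06-2X/def2-TZVP//B3LYP-D3(BJ)/def2-SVP in the gas phase.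

Next, the geometry. The optimised structures have N9-C1 at 1.37 Å at the reactant end of the path and then N9-C1 at 1.56 Å at the transition state. The forecast of 1.90 Å for N9-C1 is 0.34 Å longer than the calculated value. For the migrating hydrogen the path has N9-H9 at 1.02 Å at the reactant end of the path and then N9-H9 at 1.56 Å at the transition state. The forecast of 1.30 Å for N9-H9 is 0.26 Å shorter than the calculated value. The new bond to the hydrogen has C1-H9 at 1.26 Å and then C1-H9 at 1.11 Å at the product end of the path.

By bond order is meant the Wiberg bond order in the IAO basis, by charge the IAO charge, at B3LYP-D3(BJ)/def2-SVP. The three-membered ring at the saddle point holds C1-H9 with a bond order of 0.53 at the transition state, N9-H9 with a bond order of 0.26 and N9-C1 with a bond order of 0.74. Outside the ring stand N9-N7 with a bond order of 1.58 and C4-N7 with a bond order of 1.68. The calculation assigns -0.25 e on N9 at the reactant end of the path and then -0.14 e on N9 at the transition state. The migrating hydrogen has 0.29 e on H9 at the reactant end of the path and then 0.13 e on H9 at the transition state. The carboxyl carbon has 0.57 e on C1 at the reactant end of the path and then 0.45 e on C1 at the transition state.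

How far has each bond come at the saddle point? N9-C1 has made 35% of its change in bond order, and N9-H9 has made 70% of its change in bond order. C1-H9 has made 59% of its change in bond order. N9-H9 is further along than N9-C1 at the transition state. The forecaster's guess that the hydrogen transfer would trail the heavy-atom cleavage does not hold. The three forming and breaking bonds have made 55% of their change in bond order on average at the transition state. The blind forecast that the transition state would be central holds: the saddle point is central.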